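Two bonds have to be made in `[CH:9]#[N+:3][NH-:7].CC(=O)C1=CC(=O)[CH:4]=[CH:1]C1=O>>CC(=O)C1=CC(=O)[C@H:4]2[NH:7][N:3]=[CH:9][C@H:1]2C1=O`: C9-C1 and N7-C4. None has to be broken outright.

What does the open chain bring to the step? It has three heavy atoms in a row, C9, N3 and N7. C9 carries one hydrogen and is triply bonded to N3, which bears a formal plus charge. N7 carries one hydrogen and a formal minus charge, and it is singly bonded to N3. The two ends of the chain, C9 and N7, are the atoms that take the new bonds.

What does the six-membered ring bring? It has two ring carbonyl groups and two carbon-carbon double bonds. One of these, C1-C4, has a hydrogen on each carbon; the other bears the acetyl group on one of its carbons. C1 stands beside the ring carbonyl that is attached to the acetyl-bearing carbon, and C4 stands beside the other ring carbonyl.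

Which end of the chain goes to which carbon? As drawn, C9 bonds to C1 and N7 bonds to C4.

What becomes of the multiple bonds at these atoms? C1-C4 drops to a single bond. C9-N3 is triple on the left of the arrow and double on the right. The formal charges on N3 and N7 are gone in the product.

What does the product look like? Its new ring runs C4, N7, N3, C9, C1 and back to C4, and it shares C1-C4 with the six-membered ring. C1 and C4 are both drawn as stereocentres. The acetyl group, both ring carbonyl groups and the other ring double bond stand unchanged.

What lies between the two sides? At the saddle point the reacting atoms form a ring of five atoms.

How high is that saddle point?

No structure was relaxed in a solvent: each number there rests on single points at the gas-phase geometries and is set against the gas phase; energies are electronic, at B3LYP-D3(BJ)/def2-SVP, the barrier counted from the complex of the two partners; 0.5 kcal/mol or less counts as about the same. The calculation gives the step a barrier of 6.4 kcal/mol in the gas phase.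

In the conductor-like model acetonitrile lowers the barrier by 0.5 kcal/mol and toluene lowers it by 0.2 kcal/mol: both count as about the same as in the gas phase. In SMD acetonitrile lowers the barrier by 0.5 kcal/mol and toluene lowers it by 0.1 kcal/mol: both count as about the same as in the gas phase. For each solvent the two continuum models, the conductor-like one and SMD, give barriers within 0.5 kcal/mol of each other.

Charges are IAO charges. The labelled atoms are C9, N3 and N7 of the open chain and C1 and C4 of the reacting ring double bond; C9-C1 and N7-C4 form at them, C1-C4 drops to a single bond, and C9-N3 is triple on the left of the arrow and double on the right. At the transition state the labelled atoms bear 0.16 e less charge, signs aside, than at the reactant end of the path. Of every 100 steps computed alike whose labelled atoms bear over 0.10 e less charge, signs aside, at the transition state, acetonitrile in the conductor-like model lowers the barrier in 31, leaves it about the same in 35 and raises it in 34: this step is one of the 35 with about the same barrier; in SMD acetonitrile leaves this step's barrier about the same.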